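`c1cc([C@@H:3]2[CH:8]=[CH:1][CH2:7][N:5]=[N:9]2)co1>>c1cc(/[CH:3]=[CH:8]\[CH:1]=[CH2:7])co1.[N:9]#[N:5]`

`Fc1c(F)c(F)c([C@@H:3]2[CH:8]=[CH:1][CH2:7][N:5]=[N:9]2)c(F)c1F>>Fc1c(F)c(F)c(/[CH:3]=[CH:8]\[CH:1]=[CH2:7])c(F)c1F.[N:5]#[N:9]`

Each of the two reactions drawn here, read from left to right, is a retro-Diels-Alder loss of dinitrogen from a 3,6-dihydropyridazine to a diene.

The one change between the two structures is the group on C3: the 3-furyl member has a furan ring joined there through a ring carbon that is not next to the ring oxygen, and the pentafluorophenyl member has a benzene ring with fluorine on every carbon except the one joined to C3. Everything else in the drawing is shared. Each starting material is a six-membered ring of four carbons and two nitrogens, and going round it one meets C3, C8, C1, C7, N5 and N9. C8 and C1 share a double bond, N5 and N9 share another, C7 is a methylene carbon, and C3 is a stereocentre bearing one hydrogen and the changed group.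

In both members two ring bonds break, C3-N9 and C7-N5. The bonds that remain are redrawn: C8-C1 drops to a single bond, C3-C8 rises to a double bond, C1-C7 rises to a double bond, and N5-N9 becomes a triple bond. The changed group sits directly on C3, an atom that loses its bond to nitrogen. The rings of the two groups stay as drawn.

The products are dinitrogen, made of N5 and N9, and an open-chain diene running C3, C8, C1, C7, with the 3-furyl or pentafluorophenyl group on C3 at one end and a methylene carbon, C7, at the other.

All barriers here are electronic energies from one level, B3LYP-D3(BJ)/def2-SVP; each structure is the one optimised in the gas phase, and the solvent model is laid on it by a single point; a barrier means, for both members, the height above the reactant at its lowest located minimum; two barriers that lie 1.0 kcal/mol or less apart count as too close to call.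

For the 3-furyl member the barrier in the gas phase is 8.5 kcal/mol, for the pentafluorophenyl member it is 9.6 kcal/mol: the two lie 1.1 kcal/mol apart, and the 3-furyl member has the lower barrier.

In a conductor-like polarizable continuum model of toluene one finds a barrier of 9.8 kcal/mol for the 3-furyl member and of 10.6 kcal/mol for the pentafluorophenyl member, a gap of 0.8 kcal/mol: too close to call.

With the change of medium the 3-furyl member's barrier moves by +1.3 kcal/mol and the pentafluorophenyl member's by +1.0 kcal/mol; taken as the pentafluorophenyl member's barrier less the 3-furyl member's, the gap is +1.1 kcal/mol in the gas phase and +0.8 kcal/mol in the conductor-like model of toluene, a move of 0.3 kcal/mol.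

With 315 pairs of 253 reactions of this class counted, the same change of medium moves a barrier by 1.1 kcal/mol in the median and a pair's gap by 0.2 kcal/mol, sizes without sign; eight of ten gaps move by 0.4 kcal/mol or less; counted over the 144 pairs whose gap is called in the gas phase: the same order in the conductor-like model of toluene in 127, the other order in none, too close to call in 17; this pair is among those counted.

As for a further pair of this class, the gap in the gas phase stands for the gap in the conductor-like model of toluene, give or take 0.4 kcal/mol in eight cases of ten; against a gap's 0.2 kcal/mol, a barrier's own median move is 1.1 kcal/mol: twice as much or more; how true the continuum model is lies outside these numbers.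

The gap of this pair moves by 0.3 kcal/mol, which lies within the 0.4 kcal/mol of eight in ten; the order of the two is called in the gas phase and too close to call in the conductor-like model of toluene.

How often such an estimate holds was counted on some computed cases of the class; for further cases it may hold less often.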